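The starting lactone, `CC(C)[C:7]1=[CH:6][CH2:2][C:8](=O)[O:5][C@H:3]1C`, is a six-membered ring with one double bond, between C6 and C7. C7 carries an isopropyl group. Its other ring neighbour, C3, carries a methyl group, one hydrogen and the ring oxygen O5, and it is the one stereocentre of the molecule. O5 leads to the carbonyl carbon C8, C8 is bonded to the methylene carbon C2, and C2 is bonded to C6, which carries one hydrogen.

Two ring bonds break, C2-C8 and C3-O5, and the atoms C8 and O5 leave with the carbonyl oxygen as carbon dioxide. In the same step C2-C6 rises to a double bond, C7-C3 rises to a double bond, C6-C7 drops to a single bond, and O5-C8 gains double-bond character. What remains is a diene with a methylene end at C2, the isopropyl group on C7 and the methyl group on C3.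

The same bonds change on both paths, and the fork lies in the geometry of the double bond between C7 and C3. One path is `CC(C)[C:7]1=[CH:6][CH2:2][C:8](=O)[O:5][C@H:3]1C>>CC(C)/[C:7]([CH:6]=[CH2:2])=[CH:3]\C.O=[C:8]=[O:5]`, which leads to the E-alkene `C=C/C(=C/C)C(C)C`. The other is `CC(C)[C:7]1=[CH:6][CH2:2][C:8](=O)[O:5][C@H:3]1C>>CC(C)/[C:7]([CH:6]=[CH2:2])=[CH:3]/C.O=[C:8]=[O:5]`, which leads to the Z-alkene `C=C/C(=C\C)C(C)C`.

From these structures the forecaster reasoned that the two paths would differ only in the orientation of the methyl group on C3 at the transition state. The forecaster pictured that methyl pointing outward on the way to the E-alkene and inward on the way to the Z-alkene. An inward methyl would meet the inward hydrogen on C2 and press on the region of the breaking C3-O5 bond. An outward methyl would sit next to the isopropyl group on C7. The forecaster judged that contact to be the milder one because the isopropyl group could turn its hydrogen toward the methyl. The forecaster argued that the two paths would be electronically identical, with the same ester group leaving as carbon dioxide. The forecaster reasoned further that the Z-alkene path would recover part of its penalty by keeping the methyl trans to the isopropyl group. The forecaster expected that the E-alkene path would have the lower barrier, and it guessed a size for the gap.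

Unless something else is named, an energy here is an electronic energy at ωB97M-V/def2-TZVP on geometries from B3LYP-D3(BJ)/def2-SVP in the gas phase, and a barrier is counted from the reactant at its lowest located minimum. On the order of the two paths, the blind forecast that the E-alkene path would have the lower barrier holds: the barrier in electronic energy above the reactant at its lowest located minimum at ωB97M-V/def2-TZVP//B3LYP-D3(BJ)/def2-SVP in the gas phase on the E-alkene path, 43.0 kcal/mol, is lower than that on the Z-alkene path, 50.6 kcal/mol. The blind forecast of 3.5 kcal/mol for the gap by which the E-alkene path would lie below the other, both barriers taken in electronic energy above the reactant at its lowest located minimum at ωB97M-V/def2-TZVP//B3LYP-D3(BJ)/def2-SVP in the gas phase, came out 4.1 kcal/mol too small.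

From the common reactant, the barrier in electronic energy above the reactant at its lowest located minimum at ωB97M-V/def2-TZVP//B3LYP-D3(BJ)/def2-SVP in the gas phase of the E-alkene path lies 7.6 kcal/mol below that of the Z-alkene path, and the E-alkene path is favoured over the Z-alkene path, of the paths computed.

What, then, do the two saddle points look like? Bond orders are Wiberg bond orders in the IAO basis, at B3LYP-D3(BJ)/def2-SVP. Along the reaction coordinate, the transition state is central in both paths. The two breaking bonds come next. At the E-alkene transition state, C3-O5 is further along than C2-C8, and C3-O5 is further along than C2-C8 at the Z-alkene transition state. Set beside each other, the two paths are about the same in the C2-C8 distance, the C3-O5 distance, the share of its change in bond order that C2-C8 has made and the share of its change in bond order that C3-O5 has made, all at the transition state.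

The separated products give a further comparison: the reaction energy in electronic energy between the separate, relaxed molecules of the two sides at ωB97M-V/def2-TZVP//B3LYP-D3(BJ)/def2-SVP in the gas phase on the E-alkene path, 8.1 kcal/mol, is higher than that on the Z-alkene path, 6.5 kcal/mol. In the method behind the geometries, the barrier in electronic energy above the reactant at its lowest located minimum at B3LYP-D3(BJ)/def2-SVP in the gas phase on the Z-alkene path, 43.7 kcal/mol, is higher than that on the E-alkene path, 36.9 kcal/mol.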